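`c1c(C)c(C)c(N([C:4](=O)[C@@H:7]2[CH2:6][CH2:1][CH2:5][CH2:8][NH:2]2)[C@H](c2ccccc2)C(NC2CCCCC2)=O)cc1`

The molecule carries a piperidine ring, a cyclohexane ring, a phenyl ring and a dimethylphenyl ring, and none of them shares an atom with another. A tertiary amide nitrogen bears the dimethylphenyl ring directly, and it also bears a carbon that holds the phenyl ring and a further amide, whose nitrogen leads to the cyclohexane ring. The carbonyl carbon C4 of the tertiary amide ties that nitrogen to C7 of the piperidine ring.

`c1c(C)c(C)c(N([C:4](=O)[C@@H:7]2[CH2:6][CH2:1][CH2:5][CH2:8][NH:2]2)[C@H](c2ccccc2)C(NC2CCCCC2)=O)cc1`

The moving part is the run of ring atoms C7-C6-C1-C5-C8-N2, and the bond N2-C7 closes it into the piperidine ring. The motion is a piperidine ring leaving its chair. C4 on C7 is equatorial and H2 on N2 is equatorial in the starting chair.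

The forecaster began from the cost of taking a cyclohexane-like ring out of its chair, a cost taken to be mostly torsional, with several bonds nearly eclipsed on the way through a half-chair-like arrangement. N2 carried only H2 and a lone pair, and the forecaster reasoned that this removed some eclipsing and eased the torsional stiffness, placing the barrier a little below that of cyclohexane. The forecaster judged the starting chair unstrained, and thought that in a twist-boat the amide carbonyl C4 on C7 could take a flanking, roughly pseudo-equatorial place free of severe axial contacts. Turning a little about C7-C4 was thought enough to avoid the neighbouring ring hydrogens, while the large tertiary amide with its dimethylphenyl and benzylic arms stayed largely fixed and added a small penalty. H2 was pictured drifting toward the carbonyl oxygen on C4, and that weak contact, or a reoriented lone pair on N2, seemed able to recover a little energy. The final estimate put the barrier and the twist-boat somewhat under their cyclohexane values.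

Both geometries and energies rest on OrbMol v2 (a neural network potential). The two minima are a chair and a boat-like form. How much does the climb out of the chair cost? Gas-phase electronic energy is meant, counted from the first minimum. The path from the chair climbs over a barrier of 6.9 kcal/mol. The path began from a single initial conformer. On the barrier the forecaster gave 10.0 kcal/mol, which is 3.1 kcal/mol too high. The second minimum sits 4.0 kcal/mol above the first. The forecast of 5.0 kcal/mol for the end minus the start proved 1.0 kcal/mol too high. The same summit leaves a barrier of 2.9 kcal/mol for the way back.

How does the overall shape of the ring change along the path? The total pucker of the ring is 0.59 Å in the chair, 0.57 Å in the transition state and 0.72 Å in the boat-like form. The step ends before the other chair, which was left out. And what happens at the ring nitrogen N2? The total of the bond angles around N2 moves from about 330° through 346° in the transition structure to about 335°. The potential was fitted to ωB97M-V in def2-TZVPD.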